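Barrier notes for this step: `CC(C)/[CH:9]=[S+:8]/[O-:2].c1coc([CH:7]=[CH2:4])n1>>CC(C)[C@@H:9]1[S:8][O:2][CH2:4][C@H:7]1c1ncco1`. C9 carries an isopropyl group and one hydrogen, and it is double-bonded to S8, which bears O2. On the other partner, C7 carries the oxazole ring and C4 is the methylene end of the vinyl group. The step drawn here, read from left to right, is a 1,3-dipolar cycloaddition of a sulfine (a thiocarbonyl oxide) to an alkene. C9-C7 and O2-C4 are the new bonds, closing a five-membered ring with S8. C9-S8 and C7-C4 each drop to a single bond.

The forecaster reasoned that conjugation with the oxazole ring would make the alkene a moderately activated partner. It judged the sulfine a fairly stabilized dipole because of the charge separation over sulfur and oxygen. The forecaster inferred the height of the barrier from those two judgements. For the reaction energy, the forecaster reasoned that trading two pi bonds for two new single bonds would dominate. It expected the weak sulfur-oxygen bond and the lost conjugation to temper a clearly exothermic outcome.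

Now the convention for these notes: barriers are counted from the separated molecules; unless something else is named they are given in electronic energy, in the gas phase, at ωB97M-V/def2-TZVP//B3LYP-D3(BJ)/def2-SVP. The transition state computed for this step is the exo one. In the calculation the step has a barrier in electronic energy above the separated molecules at ωB97M-V/def2-TZVP//B3LYP-D3(BJ)/def2-SVP in the gas phase that comes to 18.4 kcal/mol. The blind forecast of 17.0 kcal/mol for the barrier in electronic energy above the separated molecules at ωB97M-V/def2-TZVP//B3LYP-D3(BJ)/def2-SVP in the gas phase was 1.4 kcal/mol too low, which counts as a hit.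

Next, the kind of energy, starting from that bare electronic number. Zero-point energy is the vibrational energy a molecule keeps even at absolute zero. Counting it in gives a barrier in electronic energy with zero-point energy above the separated molecules at ωB97M-V/def2-TZVP//B3LYP-D3(BJ)/def2-SVP in the gas phase that comes to 20.0 kcal/mol. Enthalpy comes next, with a barrier in enthalpy above the separated molecules at ωB97M-V/def2-TZVP//B3LYP-D3(BJ)/def2-SVP in the gas phase that comes to 19.3 kcal/mol. In free energy the step has a barrier in free energy (harmonic, 1 atm) above the separated molecules at ωB97M-V/def2-TZVP//B3LYP-D3(BJ)/def2-SVP in the gas phase that comes to 33.1 kcal/mol. Swapping the low-mode treatment brings a barrier in free energy (low modes after Grimme, 1 atm) above the separated molecules at ωB97M-V/def2-TZVP//B3LYP-D3(BJ)/def2-SVP in the gas phase that comes to 34.0 kcal/mol. The standard state changes last: the harmonic treatment has a barrier in free energy (harmonic, 1 M) above the separated molecules at ωB97M-V/def2-TZVP//B3LYP-D3(BJ)/def2-SVP in the gas phase that comes to 31.2 kcal/mol, the Grimme treatment a barrier in free energy (low modes after Grimme, 1 M) above the separated molecules at ωB97M-V/def2-TZVP//B3LYP-D3(BJ)/def2-SVP in the gas phase that comes to 32.1 kcal/mol.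

Now the same structures at other levels. On the geometries optimised at B3LYP-D3(BJ)/def2-SVP, the saddle point's and those of the minima on both sides, the barrier in electronic energy above the separated molecules in the gas phase comes to 6.8 kcal/mol at B3LYP-D3(BJ)/def2-SVP, 7.6 kcal/mol at B3LYP-D3(BJ)/6-31G(d), 16.6 kcal/mol at B3LYP-D3(BJ)/def2-TZVP, 10.0 kcal/mol at M06-2X/6-31G(d) and 18.4 kcal/mol at ωB97M-V/def2-TZVP. Keeping the functional first, set against B3LYP-D3(BJ)/def2-SVP, B3LYP-D3(BJ)/6-31G(d)//B3LYP-D3(BJ)/def2-SVP moves the barrier, counted from the separated molecules, by 0.8 kcal/mol, which counts as about the same, both in electronic energy in the gas phase. Still with that functional, set against B3LYP-D3(BJ)/def2-SVP, B3LYP-D3(BJ)/def2-TZVP//B3LYP-D3(BJ)/def2-SVP raises the barrier, counted from the separated molecules, by 9.8 kcal/mol, both in electronic energy in the gas phase. With another functional, set against B3LYP-D3(BJ)/def2-SVP, M06-2X/6-31G(d)//B3LYP-D3(BJ)/def2-SVP raises the barrier, counted from the separated molecules, by 3.3 kcal/mol, both in electronic energy in the gas phase.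

Where does the step lead? The path ends with a reaction energy of -26.4 kcal/mol in electronic energy between the minima at the two ends of the path at ωB97M-V/def2-TZVP//B3LYP-D3(BJ)/def2-SVP in the gas phase. The geometry's own level has a reaction energy of -30.6 kcal/mol in electronic energy between the minima at the two ends of the path at B3LYP-D3(BJ)/def2-SVP in the gas phase. The two sides show a reaction energy of -34.1 kcal/mol in electronic energy between the separate, relaxed molecules of the two sides at ωB97M-V/def2-TZVP//B3LYP-D3(BJ)/def2-SVP in the gas phase. The blind forecast of -27.0 kcal/mol for the reaction energy in electronic energy between the separate, relaxed molecules of the two sides at ωB97M-V/def2-TZVP//B3LYP-D3(BJ)/def2-SVP in the gas phase was 7.1 kcal/mol too high.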